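Which bonds have to be made and broken in `Cl[C:1]#[N+:8][O-:7].CO[C@H](C)[CH:2]=[O:9]>>CO[C@H](C)[C@@H:2]1[O:7][N:8]=[C:1](Cl)[O:9]1`?

As drawn, from left to right, this step is a 1,3-dipolar cycloaddition of a nitrile oxide to a carbonyl group.

Two bonds have to form: C1-O9 and O7-C2. C1-N8 is a triple bond in the nitrile oxide and a double bond in the product, and O9-C2 drops to a single bond. The nitrile oxide has a chlorine atom on C1, and its N8 carries a formal positive charge and bears O7, which carries a formal negative charge. The other molecule is an aldehyde: C2 carries one hydrogen, is double-bonded to O9, and is joined to a stereocentre that bears a methoxy group and a methyl group. The new feature of the product is a five-membered ring with no formal charges: C1 now bears chlorine, O9 and N8, and C2, a new stereocentre, bears hydrogen, O7, O9 and the methoxy-bearing carbon.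

In this class two molecules meet at the saddle point; its barriers here are measured from the separated molecules, at B3LYP-D3(BJ)/def2-SVP, gas phase, on that level's own geometries and harmonic frequencies.

At absolute zero the vibrations still hold energy, the zero-point energy; its change up to the saddle point corrects the electronic barrier.

This step's barrier is 6.4 kcal/mol in electronic energy and 7.6 kcal/mol with zero-point energy: a correction of +1.2 kcal/mol.

The class is counted over 69 steps: their median correction is +1.0 kcal/mol, and four in five of them fall between +0.7 kcal/mol and +1.7 kcal/mol; the step told here lies inside that range.

The rule to carry over: electronic barrier plus 1.0 kcal/mol gives the barrier with zero-point energy, within 0.7 kcal/mol for at least four in five counted steps.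

The rule's answer for this step is 7.4 kcal/mol, the calculated barrier 7.6 kcal/mol; they part by 0.2 kcal/mol: inside the margin.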